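`O=c1o[cH:6][cH:3][c:9](-c2ccccc2)[cH:4]1.Cl[C:2]#[CH:7]`

The question is what exchanging the chloro group on C2 of the alkyne for a trifluoromethyl group does to the barrier of this cycloaddition, and what the two transition states look like.

The chloro member is drawn as `O=c1o[cH:6][cH:3][c:9](-c2ccccc2)[cH:4]1.Cl[C:2]#[CH:7]>>O=C1O[C@H:6]2[CH:3]=[C:9](c3ccccc3)[C@@H:4]1[C:2](Cl)=[CH:7]2`, and the trifluoromethyl member carries `[CH:7]#[C:2]C(F)(F)F` in place of `[CH:7]#[C:2]Cl`. In the ring of `O=c1[cH:4][c:9](-c2ccccc2)[cH:3][cH:6]o1`, C4 stands next to the carbonyl carbon, C6 is bonded to the ring oxygen, and the phenyl group sits on C9, next to C4. The alkyne carries the varied group on C2, and its other end, C7, bears a hydrogen. Two bonds form, C4-C2 and C6-C7, so the varied group stands directly on an atom that gains a bond. In the product, C9-C3 and C2-C7 are drawn as double bonds.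

The forecaster reasoned that the ring partner would behave as a moderately nucleophilic diene toward electron-poor alkynes. The forecaster expected that the alkyne with the stronger withdrawal would react faster. It reasoned that the trifluoromethyl group would pull the empty orbital of the alkyne down strongly and make C7 more electrophilic. The forecaster thought that chlorine would withdraw too, but that its lone pairs would donate back into the alkyne pi system. The forecaster concluded that this electronic contrast would decide the matter and that the trifluoromethyl member would have the lower barrier.

In what comes now, energies are given in electronic energy at ωB97M-V/def2-TZVP//B3LYP-D3(BJ)/def2-SVP in the gas phase, unless something else is named, and a barrier is counted from the separated molecules. The blind forecast that the trifluoromethyl member would have the lower barrier holds: the barrier in electronic energy above the separated molecules at ωB97M-V/def2-TZVP//B3LYP-D3(BJ)/def2-SVP in the gas phase for the chloro member, 24.0 kcal/mol, is higher than that for the trifluoromethyl member, 19.8 kcal/mol. Set side by side, the barrier in electronic energy above the separated molecules at ωB97M-V/def2-TZVP//B3LYP-D3(BJ)/def2-SVP in the gas phase of the chloro member lies 4.2 kcal/mol above that of the trifluoromethyl member. As to the size of the gap, the blind forecast of 3.0 kcal/mol for the gap by which the trifluoromethyl member would lie below the other, both barriers taken in electronic energy above the separated molecules at ωB97M-V/def2-TZVP//B3LYP-D3(BJ)/def2-SVP in the gas phase, came out 1.2 kcal/mol too small, which counts as a hit.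

For the transition states, by bond order is meant the Wiberg bond order in the IAO basis, at B3LYP-D3(BJ)/def2-SVP. The varied group stands on C2. The bond to look at now is C4-C2, the one that ends on that atom. C4-C2 at the transition state of the trifluoromethyl member, 2.24 Å, is shorter than that bond at the transition state of the chloro member, 2.29 Å. The other forming bond is C6-C7, at the alkyne's other carbon. For this bond and for the overall progress of the two, the two members are about the same in the C6-C7 distance, the mean share of their change in bond order that the two forming bonds have made and the synchronicity, all at the transition state.

Within each member, the two distances can be set against each other. C4-C2 at the transition state of the trifluoromethyl member, 2.24 Å, and C6-C7, 2.26 Å, are about the same, while C4-C2 at the transition state of the chloro member, 2.29 Å, is longer than C6-C7, 2.23 Å. Turning from distances to progress, at the transition state of the trifluoromethyl member, C4-C2 and C6-C7 are about equally far along, and at the transition state of the chloro member, C6-C7 and C4-C2 are about equally far along. As for the place on the path, the transition state is early in both members.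

The chloro member ends in the bicyclic lactone `O=C1O[C@@H:6]2[CH:7]=[C:2](Cl)[C@H:4]1[C:9](c1ccccc1)=[CH:3]2`, and the trifluoromethyl member in its counterpart with that group on C2. For the end of the step, the reaction energy in electronic energy between the separate, relaxed molecules of the two sides at ωB97M-V/def2-TZVP//B3LYP-D3(BJ)/def2-SVP in the gas phase for the trifluoromethyl member, -46.4 kcal/mol, and that for the chloro member, -45.8 kcal/mol, are about the same. One pair of barriers remains: the barrier in electronic energy above the separated molecules at B3LYP-D3(BJ)/def2-SVP in the gas phase for the trifluoromethyl member, 15.1 kcal/mol, is lower than that for the chloro member, 19.5 kcal/mol.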